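The forecaster could see the structures, the bonds that change, the level, the medium and what was asked. It could see no number of the calculation. I take the same start. I write the step down: `[CH:1]#[N+:8][CH2-:2].C[C:9]#[C:4]c1cccc(Cl)c1>>C[C:9]1=[C:4](c2cccc(Cl)c2)[CH:1]=[N:8][CH2:2]1`. As drawn, from left to right, this step is a 1,3-dipolar cycloaddition of a nitrile ylide to an alkyne. Partner A is `[CH:1]#[N+:8][CH2-:2]`, which bears C1, C2 and N8, and partner B is `C[C:9]#[C:4]c1cccc(Cl)c1`, which bears C4 and C9.

I read partner A atom by atom. C1 carries one hydrogen and a triple bond to N8. N8 carries the formal positive charge. C2 is a methylene end with the formal negative charge, and it is bonded to N8. That settles partner A. I read partner B next. C9 carries a methyl group. C4 carries the aryl ring, with the chlorine meta to the alkyne. C4 and C9 share the triple bond. Two bonds form: C1-C4 and C2-C9. I check the product. Its ring has five atoms, and it keeps one carbon-carbon double bond and one carbon-nitrogen double bond. The drawing is clear, so I move on to the forecast.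

The forecaster reasoned that the carbanion carbon C2 would be the nucleophilic end of the dipole, which is probably mistaken, as in a simple nitrile ylide that end is usually the nitrile carbon, C1. It thought the acceptor orbital of the arylalkyne would be larger on C9, the carbon remote from the ring. It reasoned that electron density delivered by C2 should spread onto C4 and into the chlorinated ring. It expected the aryl group on C4 to discourage an early approach of C1. So C2-C9 was expected to be the shorter forming bond at the transition state, and C1-C4 was expected to be the longer one. The forecaster judged nitrile ylides to be among the most reactive dipoles. It expected a small gap between the donor orbital of the dipole and the acceptor orbital of the alkyne. It expected the second substituent on the alkyne to add to the barrier and the aryl conjugation to give part of that back. It thought the meta chlorine would act as a mild inductive acceptor and lower the barrier slightly. The barrier above the complex of the two partners should then be low. The forecaster pictured an early transition state, with both forming bonds still long and the alkyne hardly bent.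

Now I go to the calculation. How many stages does the path have? The path runs in one stage.

I start with the new bond at the methylene end. The optimised transition state has C2-C9 at 2.39 Å at the transition state. The forecast of 2.25 Å for C2-C9 came out 0.14 Å too short, which counts as a hit. I go to the other end of the partners. The same structure has C1-C4 at 2.50 Å. The forecast of 2.65 Å for C1-C4 came out 0.15 Å too long, which counts as a hit. I set the two side by side. C1-C4 at the transition state, 2.50 Å, is longer than C2-C9, 2.39 Å. The finished ring has C1-C4 at 1.48 Å at the product end of the path and C2-C9 at 1.51 Å.

I leave the lengths now. Bond orders are Wiberg bond orders in the IAO basis and charges are IAO charges, at B3LYP-D3(BJ)/def2-SVP. The two new contacts carry a bond order of 0.18 for C1-C4 at the transition state and a bond order of 0.23 for C2-C9. The bonds already present carry a bond order of 2.52 for C4-C9 and a bond order of 1.45 for N8-C2. I turn to progress. C1-C4 stands at 17% of its change in bond order. C2-C9 stands at 23% of its change in bond order. On average the two forming bonds stand at 20% of their change in bond order. I also note a synchronicity of 0.85 at the transition state. Where on the path does that put the transition state? The blind forecast that the transition state would be early holds: the transition state is early.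

Now the orbitals. Partner A has the HOMO of partner A at -5.8 eV at B3LYP-D3(BJ)/def2-SVP and the LUMO of partner A at -0.5 eV at B3LYP-D3(BJ)/def2-SVP. Partner B has the HOMO of partner B at -6.4 eV at B3LYP-D3(BJ)/def2-SVP and the LUMO of partner B at -1.1 eV at B3LYP-D3(BJ)/def2-SVP. I pair them both ways. The gap from the HOMO of partner A to the LUMO of partner B at B3LYP-D3(BJ)/def2-SVP, 4.6 eV, is smaller than the gap from the HOMO of partner B to the LUMO of partner A at B3LYP-D3(BJ)/def2-SVP, 6.0 eV.

The energies remain. Unless something else is named, an energy here is an electronic energy at ωB97M-V/def2-TZVP on geometries from B3LYP-D3(BJ)/def2-SVP in the gas phase, and a barrier is counted from the complex of the two partners. Across the whole step I get a reaction energy of -89.7 kcal/mol in electronic energy between the minima at the two ends of the path at ωB97M-V/def2-TZVP//B3LYP-D3(BJ)/def2-SVP in the gas phase. How high is the climb on the way there? The calculation gives a barrier of 15.0 kcal/mol in electronic energy above the complex of the two partners at ωB97M-V/def2-TZVP//B3LYP-D3(BJ)/def2-SVP in the gas phase. The blind forecast of 8.5 kcal/mol for the barrier in electronic energy above the complex of the two partners at ωB97M-V/def2-TZVP//B3LYP-D3(BJ)/def2-SVP in the gas phase came out 6.5 kcal/mol too low.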